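`CCC[C:9]#[N+:8][CH-:1][C:5]1=[C:6]([CH3:2])CCC1>>CCC/[CH:9]=[N:8]/[CH:1]=[C:5]1/CCC[C:6]1=[CH2:2]`

`Fc1ccc([C:9]#[N+:8][CH-:1][C:5]2=[C:6]([CH3:2])CCC2)cc1>>Fc1ccc(/[CH:9]=[N:8]/[CH:1]=[C:5]2/CCC[C:6]2=[CH2:2])cc1`

As drawn, from left to right, either reaction is a [1,6] shift of hydrogen from a methyl group, cis to the dipole on the far carbon of the vinyl group, to the nitrile carbon of a C-vinyl nitrile ylide, giving a 2-azatriene.

The propyl member and the 4-fluorophenyl member share one reacting frame, and the labels run alike in both. Each reactant is a nitrile ylide: C9 is triply bonded to N8, which carries the formal positive charge, and N8 is joined to C1, a carbon with one hydrogen and the formal negative charge. C1 is attached to C5 of a five-membered carbocycle, whose ring double bond runs from C5 to C6, and C6 bears the methyl carbon C2. That methyl group holds the hydrogen H2. In each reaction H2-C2 breaks and H2-C9 forms, so one hydrogen passes from the methyl carbon to the nitrile carbon. In the same step C2-C6 rises to a double bond, C5-C1 rises to a double bond, and C6-C5 drops to a single bond.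

The one group that is changed stands on C9, an atom that gains a bond. In the propyl member it is a straight chain of three carbons; in the 4-fluorophenyl member it is a benzene ring joined to C9 and carrying fluorine at the para position. No bond inside either group forms or breaks as drawn. Each product is an uncharged azatriene: C9, bearing H2 and the group, is doubly bonded to N8, and the five-membered ring carries exocyclic double bonds at C5 and C6.

Either member's barrier starts from the reactant at its lowest located minimum; each structure is the one optimised at B3LYP-D3(BJ)/def2-SVP, whatever the level of its energy; the numbers compared are electronic energies in the gas phase; two barriers that lie 1.0 kcal/mol or less apart count as too close to call. At B3LYP-D3(BJ)/def2-SVP one finds a barrier of 14.1 kcal/mol for the propyl member and of 14.7 kcal/mol for the 4-fluorophenyl member: the two lie 0.6 kcal/mol apart, too close to call. At ωB97M-V/def2-TZVP the calculation gives 17.0 kcal/mol for the propyl member and 18.1 kcal/mol for the 4-fluorophenyl member; the gap is 1.1 kcal/mol, and the lower barrier is the propyl member's. Between B3LYP-D3(BJ)/def2-SVP and ωB97M-V/def2-TZVP the two barriers move by +2.9 kcal/mol (the propyl member) and +3.4 kcal/mol (the 4-fluorophenyl member); with its sign, as the 4-fluorophenyl member's barrier less the propyl member's, the gap reads +0.6 kcal/mol and then +1.1 kcal/mol: a move of 0.5 kcal/mol. Taking the counted pairs of the class together, 123 pairs of 113 reactions, the sizes of the moves have these medians: 2.9 kcal/mol for a barrier, 0.4 kcal/mol for a gap; for eight of ten gaps the move is 0.7 kcal/mol or less; where the gap is called at B3LYP-D3(BJ)/def2-SVP, in 40 pairs, the order holds at ωB97M-V/def2-TZVP in 31, turns in none and is too close to call in 9; this pair is among those counted. Turning to a further pair of the class, the gap at ωB97M-V/def2-TZVP is usually found within 0.7 kcal/mol of the gap at B3LYP-D3(BJ)/def2-SVP; against a gap's 0.4 kcal/mol, a barrier's own median move is 2.9 kcal/mol: twice as much or more; how true either level is lies outside these numbers. Here the gap moves by 0.5 kcal/mol, which is within the allowance of 0.7 kcal/mol; at B3LYP-D3(BJ)/def2-SVP the two are too close to call; at ωB97M-V/def2-TZVP the propyl member has the lower barrier.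

How often such an estimate holds was counted on some computed cases of the class; for further cases it may hold less often.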